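`C=[CH:4]/[C:1]([O-])=[N:6]\[NH+:7]=[CH2:9]`

Two bonds carry this rearrangement: C9-C4 forms and C4-C1 breaks. The starting structure is `C=[CH:4]/[C:1]([O-])=[N:6]\[NH+:7]=[CH2:9]`, and what comes out is `C=[CH:4][CH2:9][NH:7][N:6]=[C:1]=O`.

In the reactant C1 holds three neighbours: the vinyl carbon C4, an oxygen with a formal negative charge, and N6 through a double bond. N6 is joined to N7, which carries a hydrogen and a formal positive charge and is doubly bonded to the methylene carbon C9. In the product the vinyl group is attached through C4 to C9, now a saturated carbon, and C1 has only N6 and the oxygen as neighbours, with a double bond drawn to each. So the vinyl group leaves C1 and arrives at C9, across the chain made of C1, N6, N7 and C9.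

Two further bonds change in order. C9-N7 drops to a single bond as drawn, and the bond from C1 to the oxygen rises to a double bond. N6-C1 is drawn double on both sides.

What is open can be put as questions. Do the making and the breaking happen in one stage? Which of the two bonds to C4 changes first? Where on the way does the transition state lie, and how high is it?

To follow the bonds a yardstick is needed: by bond order is meant the Wiberg bond order in the IAO basis. For the energies, the level is B3LYP-D3(BJ)/def2-SVP in the gas phase and the energies are given in electronic energy, unless something else is named; a barrier is counted from the minimum at the reactant end of the path.

On the shape of the route, the path has a single stage.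

The place to begin looking is the distance between C4 and the methylene carbon, beside the bond that still holds C4 to C1. In the calculation, 23% into the stretch of the path in which the bonds change, the electronic energy at B3LYP-D3(BJ)/def2-SVP in the gas phase stands at 17.4 kcal/mol above the minimum at the reactant end of the path; C9-C4 is 2.22 Å long (bond order 0.19), C4-C1 is 1.57 Å long (0.88).

Where does the top of the profile come? According to the computed path, the transition state comes at 46% of the stretch of the path in which the bonds change.

How high is that top? The climb comes out as a 23.7 kcal/mol barrier in electronic energy above the minimum at the reactant end of the path at B3LYP-D3(BJ)/def2-SVP in the gas phase. A single-point energy on the same geometries yields a 26.1 kcal/mol barrier in electronic energy above the minimum at the reactant end of the path at ωB97M-V/def2-TZVP//B3LYP-D3(BJ)/def2-SVP in the gas phase.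

Beyond the top the same two contacts of C4 are worth a second look, now on the product side of the profile. There, 73% into the stretch of the path in which the bonds change, the electronic energy at B3LYP-D3(BJ)/def2-SVP in the gas phase stands at 12.8 kcal/mol above the minimum at the reactant end of the path; C9-C4 is 1.61 Å long (bond order 0.89), C4-C1 is 1.92 Å long (0.35).

That leaves the question of sequence between the two bonds to C4. As the computed bond orders have it, along the path C9-C4 changes before C4-C1.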